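`C[SiH:2](C)[C:3](C1CCCC1)=[O:4]`

Let us begin with what the drawing gives us. C3 is the carbonyl carbon: it carries the doubly bonded O4, a cyclopentyl ring and Si2. Si2 in turn bears two methyl groups and one hydrogen, and these stay on it on both sides of the arrow. On the board the step reads `C[SiH:2](C)[C:3](C1CCCC1)=[O:4]>>C[SiH:2](C)[O:4][C:3]C1CCCC1`. Across the arrow, Si2-O4 forms, Si2-C3 breaks and C3-O4 drops to a single bond. C3 ends up with two neighbours, O4 and the ring carbon, and Si2 now sits on O4. The step drawn here, read from left to right, is a 1,2-shift of silicon from carbon to oxygen in an acylsilane.

Now for what one would expect from these structures alone. Silicon would be expected to pass through a bridged arrangement, partly bonded to C3 and O4 at once. The forecaster reasoned that the breaking of Si2-C3 and the forming of Si2-O4 were coupled and would run together. It pictured a single stage along one path. The forecaster expected the species on the right to lie uphill of the acylsilane. A transition state on such a climb should resemble the product, and it should be late. The forecaster reasoned that the barrier would come from the cost of losing the carbon-oxygen double bond, with partial compensation from the strong silicon-oxygen bond.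

For our numbers, unless something else is named, an energy here is an electronic energy at B3LYP-D3(BJ)/def2-SVP in the gas phase and a barrier is counted from the minimum at the reactant end of the path. Bond orders are Wiberg bond orders in the IAO basis.

Now we walk the path from the reactant end, and we watch Si2 between C3 and O4. Once 26% of the stretch of the path in which the bonds change lies behind, the electronic energy at B3LYP-D3(BJ)/def2-SVP in the gas phase has come to 35.6 kcal/mol above the minimum at the reactant end of the path; Si2-O4 measures 1.93 Å (bond order 0.33), Si2-C3 measures 1.99 Å (0.61).

Where does the transition state lie? The transition state lies at 38% of the stretch of the path in which the bonds change.

How high does the path reach? The calculation gives a 29.1 kcal/mol barrier above the minimum at the reactant end of the path, in electronic energy at ωB97M-V/def2-TZVP//B3LYP-D3(BJ)/def2-SVP in the gas phase. On the path itself we have a 36.3 kcal/mol barrier above the minimum at the reactant end of the path, in electronic energy at B3LYP-D3(BJ)/def2-SVP in the gas phase. The blind forecast of 31.0 kcal/mol for the barrier in electronic energy above the minimum at the reactant end of the path at B3LYP-D3(BJ)/def2-SVP in the gas phase lies 5.3 kcal/mol under the calculated value.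

As for the position of the transition state, the blind forecast that the transition state would be late does not hold: the two forming and breaking bonds have made 54% of their change in bond order at the transition state, on average: by that measure (under 40% early, over 60% late) it is central; where it lies on the way, in per cent of the stretch, is another measure.

Do Si2-O4 and Si2-C3 change together or one after the other? The blind forecast that the two bonds would change together along the path is left without a verdict here.

And the shape of the energy profile along the way? The forecast that the path would run in one stage does not hold: the path runs in two stages through a single transition state, with no minimum between them.

Past the transition state we stay with Si2 and look again at Si2-O4 and Si2-C3. Once 74% of the stretch of the path in which the bonds change lies behind, the electronic energy at B3LYP-D3(BJ)/def2-SVP in the gas phase has come to 33.9 kcal/mol above the minimum at the reactant end of the path; Si2-O4 measures 1.77 Å (bond order 0.59), Si2-C3 measures 2.33 Å (0.19).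

From the point at 74% of that stretch the energy has 3.1 kcal/mol yet to fall to the minimum at the product end of the path. The step costs a reaction energy of 30.8 kcal/mol between the minima at the two ends of the path, in electronic energy at B3LYP-D3(BJ)/def2-SVP in the gas phase.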